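In `C[N+:3](C)([CH2:6][CH:8]=[CH2:1])[O-:2]>>C[N:3](C)[O:2][CH2:1][CH:8]=[CH2:6]` the bond to be made is C1-O2 and the bond to be broken is C6-N3. The step drawn here, read from left to right, is a [2,3]-Meisenheimer rearrangement of an allylic amine oxide. The reactant is neutral overall and has a pair of formal charges on neighbouring atoms: N3 carries the positive charge and O2 the negative one. N3 bears four substituents: two methyl groups, O2 and the methylene carbon C6. From C6 a three-carbon unit runs through the methine carbon C8 to the terminal methylene carbon C1, with a single bond between C6 and C8 and a double bond between C8 and C1. O2 has one neighbour, N3, and C1 has one carbon neighbour, C8. Traced through the connected atoms, O2, N3, C6, C8 and C1 form an open chain of five atoms, and its two ends, O2 and C1, are the pair that becomes bonded. The carbon unit changes as well: C1-C8 drops to a single bond and C8-C6 rises to a double bond. The two methyl groups stay on N3, the nitrogen-oxygen bond stays in place, and no hydrogen changes its atom. What is new in the product is the carbon-oxygen bond C1-O2 and the double bond C8-C6, which leaves C6 as the terminal methylene carbon. The formal charges are gone: N3 is a neutral amine nitrogen with three substituents, and O2 now bears both N3 and C1. Neither side of the reaction contains a ring as drawn. In this class one molecule passes through the saddle point; level, geometries and harmonic frequencies: B3LYP-D3(BJ)/def2-SVP; an ideal gas, 298.15 K, 1 atm; barriers count from the reactant at its lowest located minimum. The Gibbs free energy of activation is the electronic barrier plus the changes in zero-point energy and thermal enthalpy, plus the entropy term, which is minus the temperature times the change in entropy. 12.3 kcal/mol in electronic energy, 11.2 kcal/mol in free energy: a correction of -1.1 kcal/mol. 33 reactions of the class are counted: their median correction is -0.9 kcal/mol, and four of five run from -1.8 kcal/mol to -0.3 kcal/mol; here it lies inside that range. Taking 0.9 kcal/mol off the electronic barrier of each of these reactions gave the one in free energy to within 0.9 kcal/mol in at least four cases in five: the margin to keep. For this reaction the median correction gives 11.4 kcal/mol, the computed barrier 11.2 kcal/mol: a gap of 0.2 kcal/mol, inside the margin. This step's electronic barrier is better taken from ωB97M-V/def2-TZVP, which on the same geometries gives 23.4 kcal/mol.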